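`CS[CH:2]=[C:7]=O.CC(C)(C)OC[CH:9]=[O:1]>>CS[C@H:2]1[C:7](=O)[O:1][C@H:9]1COC(C)(C)C`

`O=[C:7]=[CH:2]F.CC(C)(C)OC[CH:9]=[O:1]>>CC(C)(C)OC[C@H:9]1[C@@H:2](F)[C:7](=O)[O:1]1`

Read from left to right, both reactions drawn here are of one class: each is a [2+2] cycloaddition of a ketene with a carbonyl compound to a beta-lactone.

What stays the same in both reactions is the aldehyde partner, in which C9 is double-bonded to O1 and carries one hydrogen and a methylene group; that methylene group bears a tert-butoxy group through an ether oxygen. The ketene frame is also shared: C2 is double-bonded to C7, and C7 is double-bonded to an oxygen atom that forms no new bond. In the methylthio member and in the fluoro member alike, two bonds form, C2-C9 and C7-O1, and no bond breaks as drawn. C2-C7 drops to a single bond, and C9-O1 drops to a single bond. The one group that is changed sits on C2, an atom that gains a bond: the methylthio member has a methylthio group joined to C2 through sulfur, and the fluoro member has a fluorine atom there. Each product holds a four-membered lactone ring. Its ring atoms are C2, C7, O1 and C9, with C7 as the carbonyl carbon. C2 bears the changed group and a hydrogen, C9 bears a hydrogen and the tert-butoxymethyl side chain, and both are stereocentres as drawn.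

Each structure is the one optimised at B3LYP-D3(BJ)/def2-SVP, whatever the level of its energy; the two barriers have one kind of zero: the separated molecules; electronic energy and the gas phase hold for every barrier here; a gap is called only where it is larger than 1.0 kcal/mol. At B3LYP-D3(BJ)/def2-SVP the calculation gives 14.9 kcal/mol for the methylthio member and 6.6 kcal/mol for the fluoro member; the fluoro member's is the lower by 8.3 kcal/mol. For the methylthio member the barrier at ωB97M-V/def2-TZVP is 20.5 kcal/mol, for the fluoro member it is 10.9 kcal/mol; the gap is 9.6 kcal/mol, and the lower barrier is the fluoro member's. The change from B3LYP-D3(BJ)/def2-SVP to ωB97M-V/def2-TZVP moves the methylthio member's barrier by +5.6 kcal/mol and the fluoro member's by +4.3 kcal/mol; the gap between the two, counted as the fluoro member's barrier less the methylthio member's, changes from -8.3 kcal/mol to -9.6 kcal/mol, by 1.3 kcal/mol. Among 461 counted pairs that 357 reactions of the class form, a gap moves by 0.7 kcal/mol in the median where a barrier moves by 4.7 kcal/mol (sizes alone), and by 1.5 kcal/mol or less in eight pairs of ten; where the gap is called at B3LYP-D3(BJ)/def2-SVP, in 338 pairs, the order holds at ωB97M-V/def2-TZVP in 306, turns in 4 and is too close to call in 28; this pair is one of those counted. As for a further pair of this class, the estimate of the gap at ωB97M-V/def2-TZVP is the gap at B3LYP-D3(BJ)/def2-SVP, to within 1.5 kcal/mol in eight cases of ten; a single barrier is another matter: its median move, 4.7 kcal/mol, is at least twice the gap's, 0.7 kcal/mol; the 1.5 kcal/mol comes from the spread of the gaps' moves and holds nothing of the error of either level. With 1.3 kcal/mol, the move of this pair's gap lies within the 1.5 kcal/mol that eight of ten keep; and the order stands: the lower barrier is the fluoro member's at B3LYP-D3(BJ)/def2-SVP and at ωB97M-V/def2-TZVP.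

How often such an estimate holds was counted on some computed cases of the class; for further cases it may hold less often.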